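What sits on the reacting atoms? In `c1cncc([C:3]([CH:8]=[C:6]=[O:7])=[O:10])c1`, the ketone carbon C3 carries O10 and a pyridine ring, attached at the ring carbon meta to the ring nitrogen, and its third neighbour is C8. C8 bears one hydrogen and is doubly bonded to the ketene carbon C6, which holds O7. In `[CH:5]#[CH:4]`, C4 and C5 are the ends of a triple bond, each with one hydrogen.

What does the whole step look like as drawn? It is `c1cncc([C:3]([CH:8]=[C:6]=[O:7])=[O:10])c1.[CH:5]#[CH:4]>>c1cncc(-[c:3]2[cH:8][c:6](=[O:7])[cH:4][cH:5][o:10]2)c1`.

The step drawn here, read from left to right, is a [4+2] cycloaddition of an alpha-oxoketene with an alkyne to a 4H-pyran-4-one.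

Which bonds are new on the product side? O10-C5 forms and C6-C4 forms, so the ends of the alkyne are joined to the ends of the four-atom chain O10, C3, C8, C6. A six-membered ring closes from O10, C3, C8, C6, C4 and C5, in `c1cncc(-[c:3]2[cH:8][c:6](=[O:7])[cH:4][cH:5][o:10]2)c1`.

Which bonds are gone? No bond between labelled atoms is lost outright. O10-C3 drops to a single bond, C3-C8 rises to a double bond, C8-C6 drops to a single bond, and C5-C4, a triple bond on the left, is a double bond on the right.

Where do the substituents stand on the new ring? C3, with the pyridine ring, lies next to the ring oxygen O10, and C6, with its carbonyl oxygen O7, lies across the ring from O10.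

Each reaction energy is taken between the separate, relaxed molecules of the two sides; one set of geometries, optimised at B3LYP-D3(BJ)/def2-SVP, serves both levels; all energies are electronic energies in the gas phase.

At B3LYP-D3(BJ)/def2-SVP this step's reaction energy is -63.9 kcal/mol; at ωB97M-V/def2-TZVP it is -56.4 kcal/mol; that is a shift of +7.5 kcal/mol.

Among the 277 steps counted for this class, the same change of level shifts the reaction energy by +6.0 kcal/mol in the median, by +4.5 kcal/mol to +7.2 kcal/mol in eight of ten; this step is among those counted and lies over that span.

For a further step in this class, the class's rule gives its reaction energy at ωB97M-V/def2-TZVP as the one at B3LYP-D3(BJ)/def2-SVP plus 6.0 kcal/mol; the margin is 1.5 kcal/mol (how far the span above reaches from its median); what the margin covers is the shift's spread among the counted steps, not the error of either level.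

Applied to this step, the rule turns -63.9 kcal/mol into -57.9 kcal/mol (plus 6.0 kcal/mol); the calculation at ωB97M-V/def2-TZVP has -56.4 kcal/mol; 1.5 kcal/mol apart, inside the margin; a step beyond the span's end nearer the median can still lie inside the margin, which is the span's longer side.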